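`Fc1ccccc1/[CH:8]=[CH:9]\[CH2:3][N:2]=[N+:1]=[N-:5]`

An ortho-fluorophenyl ring sits on C8 and an azide group sits on C3 of the starting molecule, `Fc1ccccc1/[CH:8]=[CH:9]\[CH2:3][N:2]=[N+:1]=[N-:5]`, and the product as drawn is `Fc1ccccc1[C@@H:8]([N:5]=[N+:1]=[N-:2])[CH:9]=[CH2:3]`. As drawn, from left to right, this step is a [3,3]-sigmatropic shift of an allylic azide (Winstein rearrangement).

The starting molecule has an open chain of three carbons. C8 carries the ring and one hydrogen, C9 carries one hydrogen, and C3 is a methylene group. C8 and C9 are joined by a double bond, drawn cis, with the ring and the methylene group on the same side. The azide is attached through N2; N1 stands in the middle with a formal positive charge, and N5 is the free end with a formal negative charge.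

The product is an isomer with the same atoms. C8 now carries four different groups: the ring, one hydrogen, N5 and C9. It is a stereocentre, drawn as a single enantiomer. C9 and C3 make up a vinyl group at the end of the chain. The azide is attached through N5, with N1 in the middle and N2 as the free end, which bears the formal negative charge. N5-C8 is the new bond on the product side, and N2-C3 is gone. C3-C9 rises to a double bond, and C9-C8 drops to a single bond.

The geometries come from B3LYP-D3(BJ)/def2-SVP and stay the same at both levels; the comparison is of electronic energies in the gas phase; by reaction energy is meant the difference between the reactant and the product, each at its lowest located minimum. At M06-2X/def2-TZVP this step's reaction energy is 1.7 kcal/mol; at ωB97M-V/def2-TZVP it is 0.7 kcal/mol: a shift of -1.0 kcal/mol. In this class, with 108 steps counted, the median shift is -0.7 kcal/mol, with eight of ten between -1.0 kcal/mol and -0.1 kcal/mol; among those counted, this step lies at the lower end of that span. Given a further step of the class, the reaction energy at ωB97M-V/def2-TZVP is estimated as the one at M06-2X/def2-TZVP less 0.7 kcal/mol, allowing 0.6 kcal/mol (how far the span above reaches from its median); the margin tells how well the one level can stand in for the other in this class, not how accurate either is. Worked on this step, 1.7 kcal/mol less 0.7 kcal/mol makes 1.0 kcal/mol; the calculation at ωB97M-V/def2-TZVP has 0.7 kcal/mol; the difference, 0.3 kcal/mol, is inside the margin.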